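What the forecaster could see here were the structures of the two partners, the bonds that change, the level of theory and the medium; the numbers of the calculation lay out of its sight. The reaction as drawn is `Cc1cccc(NC(OC[C@H]2C[N:2](C)CC=C2)=O)c1.N(C(=O)[CH2:7][Cl:4])C>>CNC(=O)[CH2:7][N@+:2]1(C)CC=C[C@@H](COC(=O)Nc2cccc(C)c2)C1.[Cl-:4]`. The drawing shows a substitution of halide by a tertiary amine. N2 is a ring nitrogen bearing a methyl group, and C7 of the chloroacetamide stands between Cl4 and the amide carbonyl carbon. N2-C7 forms and C7-Cl4 breaks.

The forecaster reasoned that N2 would attack C7 from the back and expel chloride in one concerted substitution. The forecaster argued that two neutral partners forming a cation and an anion should pay for the charge separation in the barrier. It expected the neighbouring amide carbonyl to make substitution at C7 easier than at a simple alkyl carbon. It expected the three alkyl substituents on N2 to add some cost. The forecaster thought the amide hydrogen and possibly the carbamate hydrogen could assist the departing chloride. It expected some of the attraction between the partners to be lost at the saddle point, and that loss should add to the barrier. The forecaster concluded that these effects would leave a barrier below that of a simple amine with methyl chloride.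

The forecaster pictured a late transition state. It expected C7-Cl4 to be strongly stretched and N2-C7 to be longer than in the product. It reasoned that the carbonyl and the help to chloride would make the transition state slightly earlier than for an unactivated halide.

The neural network potential OrbMol v2 gave both geometries and energies. For the energy that comes next, the measure is gas-phase electronic energy, from the complex of both partners, unless said otherwise. The computation yields a barrier of 29.3 kcal/mol for this step. The blind forecast of 22.0 kcal/mol for the barrier lay 7.3 kcal/mol too low. The barrier is that of one starting conformer.

Now the geometry. The saddle point shows an angle N2-C7-Cl4 of 170° in the transition state. GFN2-xTB provided both the charges and the Wiberg bond orders. Its two changing bonds appear as N2-C7 with a bond order of 0.36 in the transition state and C7-Cl4 with a bond order of 0.51. By these bond orders, the transition state lies earlier than the late one the forecaster pictured. Between the partners, the substrate has given up charge at the saddle point, and the chloroacetamide has taken up charge at the saddle point.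

The product side has N2-C7 at 1.51 Å in the path's last minimum, and the saddle point has N2-C7 at 2.02 Å in the transition state. The forecast of 2.02 Å for N2-C7 was right to the printed digit. The reactant side has a C7-Cl4 length of 1.79 Å in the path's first minimum, and the saddle point has C7-Cl4 at 2.30 Å in the transition structure. The forecast of 2.38 Å for C7-Cl4 proved 0.08 Å too long. The potential mimics ωB97M-V/def2-TZVPD.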